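`O=[N+]([O-])c1ccc([C:4]([S:6][CH2:2][CH:8]=[CH2:7])=[CH2:1])cc1`

The ring to watch at the saddle point has six reacting atoms, C1, C4, S6, C2, C8 and C7, and it belongs to this reaction: `O=[N+]([O-])c1ccc([C:4]([S:6][CH2:2][CH:8]=[CH2:7])=[CH2:1])cc1>>O=[N+]([O-])c1ccc([C:4](=[S:6])[CH2:1][CH2:7][CH:8]=[CH2:2])cc1`. At the saddle point that ring is a chair.

Read the starting material atom by atom. Sulfur S6 holds two carbons, C4 on one side and C2 of the allyl chain on the other. C4 also carries the nitrophenyl ring and the methylene end C1, while the other end of the allyl chain is C7, joined to C2 through C8. Bring C1 to C7 and the new carbon-carbon bond C1-C7 forms, while S6-C2 breaks. C4-S6 rises to a double bond, and C1-C4 drops to a single bond. C2-C8 rises to a double bond, and C8-C7 drops to a single bond, which leaves a terminal alkene at the end of the new chain. As drawn, from left to right, this step is a Claisen-type [3,3]-sigmatropic rearrangement of an allyl vinyl or allyl aryl ether, sulfide or amine.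

The saddle point and the minima on both sides were optimised at B3LYP-D3(BJ)/def2-SVP, and every other level here is a single point on those geometries. How high is this barrier at each level? How far apart do the levels put it? And what becomes of the reaction energy? The setting, unless another is named: electronic energy, B3LYP-D3(BJ)/def2-SVP, the gas phase, with a barrier measured from the reactant at its lowest located minimum.

Two of the other levels keep the functional family of the geometry's own level, and they come first. Going from B3LYP-D3(BJ)/def2-SVP to B3LYP/6-31G(d)//B3LYP-D3(BJ)/def2-SVP, in electronic energy in the gas phase, moves the barrier, counted from the reactant at its lowest located minimum, by 0.4 kcal/mol: the two values count as about the same (this shift includes the effect of dropping the dispersion correction). With the basis set of the geometry's own level, going from B3LYP-D3(BJ)/def2-SVP to B3LYP/def2-SVP//B3LYP-D3(BJ)/def2-SVP, in electronic energy in the gas phase, moves the barrier, counted from the reactant at its lowest located minimum, by 0.8 kcal/mol: the two values count as about the same. Two levels from other functional families remain. Going from B3LYP-D3(BJ)/def2-SVP to M06-2X/6-31G(d)//B3LYP-D3(BJ)/def2-SVP, in electronic energy in the gas phase, raises the barrier, counted from the reactant at its lowest located minimum, by 2.6 kcal/mol. For the last level, going from B3LYP-D3(BJ)/def2-SVP to ωB97X-D/def2-TZVP//B3LYP-D3(BJ)/def2-SVP, in electronic energy in the gas phase, raises the barrier, counted from the reactant at its lowest located minimum, by 7.0 kcal/mol.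

As for the barriers themselves, on the geometries optimised at B3LYP-D3(BJ)/def2-SVP, the saddle point's and those of the minima on both sides, the barrier in electronic energy above the reactant at its lowest located minimum in the gas phase comes to 18.7 kcal/mol at B3LYP-D3(BJ)/def2-SVP, 19.1 kcal/mol at B3LYP/6-31G(d), 19.5 kcal/mol at B3LYP/def2-SVP, 21.3 kcal/mol at M06-2X/6-31G(d) and 25.7 kcal/mol at ωB97X-D/def2-TZVP.

Now the balance between the two ends of the step, from `C=CCSC(=C)c1ccc([N+](=O)[O-])cc1` to `C=CCCC(=S)c1ccc([N+](=O)[O-])cc1`. The calculation starts with a reaction energy of -3.9 kcal/mol at B3LYP-D3(BJ)/def2-SVP in the gas phase, in electronic energy, between the reactant and the product, each at its lowest located minimum. Next come a reaction energy of -5.3 kcal/mol at B3LYP/6-31G(d)//B3LYP-D3(BJ)/def2-SVP in the gas phase, in electronic energy, between the reactant and the product, each at its lowest located minimum and a reaction energy of -5.0 kcal/mol at B3LYP/def2-SVP//B3LYP-D3(BJ)/def2-SVP in the gas phase, in electronic energy, between the reactant and the product, each at its lowest located minimum. The remaining two levels give a reaction energy of -3.8 kcal/mol at M06-2X/6-31G(d)//B3LYP-D3(BJ)/def2-SVP in the gas phase, in electronic energy, between the reactant and the product, each at its lowest located minimum and a reaction energy of -2.2 kcal/mol at ωB97X-D/def2-TZVP//B3LYP-D3(BJ)/def2-SVP in the gas phase, in electronic energy, between the reactant and the product, each at its lowest located minimum.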